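Begin with the ring of atoms in which the bonds change: at the saddle point of this step six reacting atoms form it, and you can read them off the reaction as drawn: `[H]/[N:8]=[C:7](\C)N(C)O.O[CH2:1][CH3:3]>>O[CH:1]=[CH2:3].CN(O)[CH:7](C)[NH2:8]`. In this step a carbon-hydrogen bond forms, a hydrogen-nitrogen bond forms, two carbon-hydrogen bonds break, a carbon-carbon single bond becomes a double bond and a carbon-nitrogen double bond becomes a single bond; the steps of its class, steps that start from two molecules, taken from a public data set and computed anew, all share this pattern of bonds between the same elements. The class takes in which changing bonds share an atom and leaves out all else in a structure; in size the members go up to 9 non-hydrogen atoms. What are the two molecules? One is ethanol, whose C1 bears the hydroxyl group and H1, and whose C3 is the methyl carbon, with H3 among its hydrogens. In the other, C7 carries a methyl group and a nitrogen that itself bears a methyl group and a hydroxyl group; C7 is doubly bonded to N8, and N8 bears one hydrogen. Which atoms make up the ring? Round it run C1, H1, C7, N8, H3 and C3. What happens to the bonds? On one side, C1-H1 breaks and H1-C7 forms. On the other, C3-H3 breaks and H3-N8 forms. C1-C3 rises to a double bond and C7-N8 drops to a single bond. What is new in the products? Ethanol has become an enol, with its hydroxyl group on C1 and a methylene end at C3. C7 now bears the former H1, and N8 is an amino nitrogen with two hydrogens. In this class two molecules meet at the saddle point; its barriers here are measured from the separated molecules, at B3LYP-D3(BJ)/def2-SVP, gas phase, on that level's own geometries and harmonic frequencies. The zero-point energy is the vibrational energy left at absolute zero; the saddle point's share less the starting point's is added to the electronic barrier. For this step the calculation gives 50.5 kcal/mol in electronic energy and 46.4 kcal/mol with zero-point energy: its correction is -4.1 kcal/mol. 43 steps of the class are counted: their median correction is -3.1 kcal/mol, and four of five run from -3.8 kcal/mol to -2.5 kcal/mol; this step's correction lies under that range. To estimate a further step of this class, take 3.1 kcal/mol off its electronic barrier and expect to be within 0.7 kcal/mol, as for at least four in five counted steps. On this step the rule predicts 47.4 kcal/mol, the calculation finds 46.4 kcal/mol, 1.0 kcal/mol away, outside the margin. B3LYP-D3(BJ)/def2-SVP puts this step's electronic barrier too low: on the same geometries ωB97M-V/def2-TZVP gives 60.0 kcal/mol.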